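Start with the groups that the drawing puts on the reacting atoms: `C/[N:4]=[N+:7](\C)[N-:2]C(=O)CC#N.Cl[C:1]#[CH:5]>>C[N:4]1[N:7](C)[N:2](C(=O)CC#N)[C:1](Cl)=[CH:5]1`.

The step drawn here, read from left to right, is a 1,3-dipolar cycloaddition of an azimine to an alkyne.

What do you find on the left? The azimine `C/[N:4]=[N+:7](\C)[N-:2]C(=O)CC#N` is an open chain of three nitrogens. N4, at one end, carries a methyl group. N7, in the middle, carries the second methyl group and the formal positive charge. N2, at the other end, carries the formal negative charge and an acyl group: a carbonyl carbon, then a methylene, then a cyano group. And the partner? The alkyne `Cl[C:1]#[CH:5]` has two carbons joined by a triple bond, with the chlorine on C1 and the hydrogen on C5.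

Which end meets which? The labels on the right tell you: `C[N:4]1[N:7](C)[N:2](C(=O)CC#N)[C:1](Cl)=[CH:5]1`. This is one molecule, built on a five-membered ring of N4, N7, N2, C1 and C5. What is new here? Two bonds. N4-C5 forms between the methyl-bearing end nitrogen and the hydrogen-bearing carbon, and N2-C1 forms between the acyl-bearing nitrogen and the chlorine-bearing carbon. What is gone? As drawn, no bond is lost entirely. The double bond N4-N7 drops to a single bond, and the triple bond C5-C1 drops to a double bond. The formal charges on N7 and N2 are gone from the drawing, and the product carries none.

For both reaction energies the reactant side's energy is taken off the product side's: a difference between the separate, relaxed molecules of the two sides; the class is one in which two molecules become one; energies, geometries and harmonic frequencies alike come from B3LYP-D3(BJ)/def2-SVP, gas phase. In electronic energy the reaction energy is -63.4 kcal/mol, with zero-point energy -59.4 kcal/mol: this step's correction comes to +4.0 kcal/mol. Every vibration keeps some energy even at absolute zero, its zero-point energy; one molecule made from two has more vibrations than the two had together. Taking every class together, over 22,029 computed steps in which two molecules become one, none larger than 28 non-hydrogen atoms, the correction has a median of +4.5 kcal/mol, and four in five lie between +3.4 kcal/mol and +5.6 kcal/mol; for a similar step of a class not counted here: add 4.5 kcal/mol to its electronic reaction energy; margin 1.1 kcal/mol. That count is mostly of cycloadditions, though, and a whole class of any kind can lie outside its margin. +4.1 kcal/mol is the median correction of 413 counted steps of this one class; four in five of them lie from +3.6 kcal/mol to +4.5 kcal/mol; the step told here stands inside that range. Knowing the class sharpens the estimate: add 4.1 kcal/mol to the electronic reaction energy of a further step to reach the one with zero-point energy, margin 0.5 kcal/mol, as far as that range reaches from the median; what the margin covers is the correction's spread, not the error of a reaction energy. Here the rule by the count of molecules yields -58.9 kcal/mol and the calculation -59.4 kcal/mol: a gap of 0.5 kcal/mol, inside that rule's margin of 1.1 kcal/mol. With the class's median instead, -63.4 kcal/mol plus 4.1 kcal/mol makes -59.3 kcal/mol, 0.1 kcal/mol away from the computed -59.4 kcal/mol, inside the class's margin of 0.5 kcal/mol; here the class's rule comes nearer.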